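`N#CC[N:7]=[N+:8]=[N-:1].C/[CH:3]=[CH:5]\C#N`

The bonds to be made, N7-C5 and N1-C3, are read from the labelled reaction `N#CC[N:7]=[N+:8]=[N-:1].C/[CH:3]=[CH:5]\C#N>>C[C@H:3]1[N:1]=[N:8][N:7](CC#N)[C@H:5]1C#N`. The step drawn here, read from left to right, is a 1,3-dipolar cycloaddition of an azide to an alkene. The azide, `N#CC[N:7]=[N+:8]=[N-:1]`, holds a chain of three nitrogen atoms, N7, N8 and N1, with the formal positive charge on the central N8 and the formal negative charge on the terminal N1. Its other terminus, N7, carries a methylene group, and that methylene group bears a cyano group. The alkene, `C/[CH:3]=[CH:5]\C#N`, has its double bond between C3 and C5. C3 bears a methyl group and a hydrogen, C5 a cyano group and a hydrogen, and the methyl and cyano groups are drawn cis across the double bond. The pairing of the ends is N7 with C5, the carbon that bears the cyano group, and N1 with C3, the carbon that bears the methyl group. No bond is broken outright in the drawn structures. N7-N8 drops to a single bond, and C5-C3 drops to a single bond. N8-N1 is drawn as a double bond on both sides of the arrow. At the saddle point the reacting atoms form a ring of five atoms. The product, `C[C@H:3]1[N:1]=[N:8][N:7](CC#N)[C@H:5]1C#N`, is a neutral molecule with a new five-membered ring of N1, N8, N7, C5 and C3, and its formal charges are gone. In that ring N7 keeps its methylene group, C5 keeps its cyano group and C3 keeps its methyl group, and C3 and C5 are drawn as stereocentres. Gas phase, electronic energies, barriers from the separated molecules; the geometries come from B3LYP-D3(BJ)/def2-SVP. At B3LYP/def2-SVP this step's barrier is 20.9 kcal/mol, at B3LYP-D3(BJ)/def2-SVP 14.1 kcal/mol: a move by -6.8 kcal/mol. Its class, 443 steps computed alike, has a median of -7.8 kcal/mol for that change, with eight of ten from -9.4 kcal/mol to -6.3 kcal/mol: this step lies inside that span. Add the class's median to a barrier at B3LYP/def2-SVP: in eight of ten or more of these steps the sum lay within 1.6 kcal/mol of the barrier at B3LYP-D3(BJ)/def2-SVP; on a next step of the class allow for as much. Tried on this step: 13.1 kcal/mol expected, 14.1 kcal/mol found at B3LYP-D3(BJ)/def2-SVP: off by 1.0 kcal/mol, inside the allowance.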